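I take the drawing as it stands. The dimethylcarbamoyl member is `[CH2:8]=[CH:7][CH:9]=[CH2:5].CN(C)C(=O)C[CH:6]=[O:3]>>CN(C)C(=O)C[C@@H:6]1[CH2:8][CH:7]=[CH:9][CH2:5][O:3]1`. The 4-pyridyl member keeps the same diene, `C=CC=C`, and takes `[O:3]=[CH:6]Cc1ccncc1` as its aldehyde. In each aldehyde the reacting atoms are C6 and O3. C6 carries one hydrogen and one methylene group. That methylene carries the group I am changing. The change therefore sits on no reacting atom but on a direct neighbour of one, with one methylene between it and C6.

Now the bonds. Two bonds form, C8-C6 and C5-O3. C6-O3 drops to a single bond, and so do C8-C7 and C9-C5. C7-C9 gains double-bond character. The ring that closes holds five carbons and O3, and the side chain stays on C6.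

What remains open? Does a group this far from C6 reach the barrier at all? Does it touch C8-C6, the bond at its own end of the aldehyde, in a different way from C5-O3?

The barrier comes next. The setting, unless another is named: electronic energy, ωB97M-V/def2-TZVP//B3LYP-D3(BJ)/def2-SVP, the gas phase, with a barrier measured from the separated molecules. Going from the dimethylcarbamoyl member to the 4-pyridyl member lowers the barrier in electronic energy above the separated molecules at ωB97M-V/def2-TZVP//B3LYP-D3(BJ)/def2-SVP in the gas phase by 1.3 kcal/mol, from 25.0 kcal/mol to 23.7 kcal/mol.

I look at each saddle point in turn. Each is endo, and its reacting atoms form a ring of six atoms. C6 is the atom closest to the group. The bond to ask about next is C8-C6, and then C5-O3. How long is each one, and how far has each come? Bond orders are Wiberg bond orders in the IAO basis, at B3LYP-D3(BJ)/def2-SVP. Set side by side, the two members are about the same in the C8-C6 distance, the C5-O3 distance, the mean share of their change in bond order that the two forming bonds have made and the synchronicity, all at the transition state.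

Where on the path do the saddle points stand? The transition state is central in both members.

I go on to the end of the step, with the ring closed. The reaction energy in electronic energy between the separate, relaxed molecules of the two sides at ωB97M-V/def2-TZVP//B3LYP-D3(BJ)/def2-SVP in the gas phase for the dimethylcarbamoyl member, -28.2 kcal/mol, is higher than that for the 4-pyridyl member, -29.3 kcal/mol.

One last look at the barriers, this time with the method used for the geometries. The barrier in electronic energy above the separated molecules at B3LYP-D3(BJ)/def2-SVP in the gas phase for the dimethylcarbamoyl member, 19.7 kcal/mol, is higher than that for the 4-pyridyl member, 17.4 kcal/mol.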